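In the reaction `C[O:6][CH:4](O)[C:5](=O)[N:9](C)O>>C[O:6][C:5](=O)[CH:4](O)[N:9](C)O`, the methoxy oxygen O6 and a hydroxyl group sit on C4, and the neighbouring carbonyl carbon C5 carries the nitrogen N9. The steps of one class all share one pattern of changing bonds between the same elements; in this step a carbon-nitrogen bond forms, a carbon-oxygen bond forms, a carbon-nitrogen bond breaks and a carbon-oxygen bond breaks; the members are steps that start from one molecule, taken from two public data sets and computed anew. The class takes in which changing bonds share an atom and leaves out all else in a structure; in size the members go up to 9 non-hydrogen atoms.

The reactant is an open chain with no ring as drawn. C4 bears one hydrogen in addition to its two oxygens and its bond to C5. O6 carries a methyl group, and so does N9, which also holds a hydroxyl group. C5 is doubly bonded to its carbonyl oxygen. The step breaks two bonds, one at each carbon: C4-O6 breaks and N9-C5 breaks. Two bonds form, again one at each carbon, and each joins a heteroatom to the carbon that did not hold it in the reactant. The reacting atoms C4, C5, O6 and N9 form a ring of four atoms at the saddle point. In the product, the new bonds are C4-N9 and C5-O6: C5 now bears the methoxy oxygen O6 next to its carbonyl oxygen, and C4 now bears N9 next to its hydroxyl group and hydrogen.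

Both barriers count from the minimum at the reactant end of the path, at B3LYP-D3(BJ)/def2-SVP in the gas phase, with geometries and harmonic frequencies of that level; in this class one molecule passes through the saddle point. The energy that vibrations keep at absolute zero, the zero-point energy, differs between starting point and saddle point: that difference is added to the electronic barrier. With zero-point energy the barrier of this step reads 64.0 kcal/mol, in electronic energy 66.2 kcal/mol: they differ by the correction, -2.2 kcal/mol. The class is counted over 104 steps: their median correction is -4.0 kcal/mol, and four in five of them fall between -4.6 kcal/mol and -2.8 kcal/mol; the step told here lies over that range. An estimate for a further step of the class: its electronic barrier with 4.0 kcal/mol taken off, give or take 1.2 kcal/mol; at least four counted steps in five bear that out. Here: 66.2 kcal/mol less 4.0 kcal/mol leaves 62.2 kcal/mol, against 64.0 kcal/mol computed: 1.8 kcal/mol apart, outside the margin.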